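The groups on the reacting atoms can be read straight off `C[Si:1](C)(C)[N:5](c1ccccc1F)[CH:6]=[O:3]>>C[Si:1](C)(C)[O:3]/[CH:6]=[N:5]/c1ccccc1F`. N5 carries three groups and no hydrogen: a trimethylsilyl group through Si1, a phenyl ring with a fluorine on the carbon next to its point of attachment, and a formyl group through C6. Si1 bears three methyl groups besides N5. C6 bears one hydrogen and a double bond to O3. The starting molecule is a formamide with silicon and an aryl ring on its nitrogen, and Si1 and O3 stand at the two ends of the chain Si1, N5, C6, O3. The silyl group moves from one end of that chain to the other: Si1-N5 breaks and Si1-O3 forms. N5-C6 rises to a double bond and C6-O3 drops to a single bond. The product is an imidate: O3 now bears silicon, N5 bears only C6 and the aryl ring, and across the new double bond the silyloxy group and the aryl ring are drawn on opposite sides. Of this reaction's class 31 reactions are computed by us and summarised on a card (the numbers of one class's reactions, counted together); each is, as drawn, a 1,3-shift of a silyl group from nitrogen to oxygen; without exception they start from a carboxamide with a silyl group on nitrogen; they have 12 to 18 non-hydrogen atoms in all. Energies are electronic energies at ωB97M-V/def2-TZVP//B3LYP-D3(BJ)/def2-SVP in the gas phase; a barrier counts from the minimum at the reactant end of the path. Half of the card's barriers lie under 18.5 kcal/mol, half over it; the middle eight tenths reach from 12.9 kcal/mol to 20.1 kcal/mol. Estimating each member by the median of all the others gives a mean absolute error of 2.6 kcal/mol, and 55% of the members come out within two kcal/mol. Left out in its turn, this reaction is given 18.3 kcal/mol. This reaction's barrier from the calculation itself is 19.1 kcal/mol. Among the card's barriers this one lies inside the span that holds eight of ten. The estimate came out 0.8 kcal/mol too low, a miss smaller than the card's mean error of 2.6 kcal/mol. At the saddle point, in eight of ten of the card's reactions Si1-O3 measures between 1.99 Å and 2.06 Å; the card's estimate is 2.04 Å, the calculated length 2.04 Å; in eight of ten of the card's reactions Si1-N5 measures between 2.02 Å and 2.11 Å; the card's estimate is 2.09 Å, the calculated length 2.08 Å.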